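My step is `FC(F)C[C:1](CC(F)F)=[O+:9][O-:7].CC(C)[OH:6]>>CC(C)[O:6][C:1](CC(F)F)(CC(F)F)[O:9][OH:7]`. I start with the bonds. C1-O6 forms, O7-H6 forms and O6-H6 breaks, which makes two bonds formed and one broken. C1-O9 drops to a single bond, and H6 ends up on O7. As drawn, from left to right, this step is an addition of the O-H bond of a single water or alcohol molecule across a carbonyl oxide, computed in the gas phase.

I sort out who is who. Partner A is `[O-:7][O+:9]=[C:1](CC(F)F)CC(F)F`, which bears C1, O7 and O9, and partner B is `CC(C)[OH:6]`, which bears H6 and O6. C1 carries two identical chains, each a methylene group joined to a carbon with two fluorines. O9 stands between C1 and O7. As drawn, O9 has the formal positive charge and O7 the formal negative one. O6 carries H6 and an isopropyl group. On the right of the arrow, C1 has four single bonds: to O6, to O9 and to the two chains. The chain of atoms runs from C1 through O9 to O7, and O7 now ends in H6.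

So I have my questions. What do the three bonds look like at the saddle point? Where does that point lie between the two ends? Which partner gives electrons? What does it cost to bend each partner into shape? How high is the barrier, and where does the step end?

I go to the saddle point and take the lengths. The optimised structure has C1-O6 at 1.99 Å and O7-H6 at 1.45 Å and O6-H6 at 1.08 Å at the transition state. For scale, I take C1-O6 at 1.41 Å at the product end of the path and O7-H6 at 0.97 Å. The bond that breaks starts from O6-H6 at 0.98 Å at the reactant end of the path.

Next, how far has each bond come? The charges are IAO charges and the bond orders are of Wiberg's kind, in the IAO basis, at B3LYP-D3(BJ)/def2-SVP. I take the new bond at C1 on its own: C1-O6 has covered 36% of the way to its product bond order at the transition state. For the two bonds to H6, O7-H6 has covered 25% of the way to its product bond order, and O6-H6 has covered 24% of the way to its product bond order. At the transition state, O7-H6 and O6-H6 are about equally far along, and along the path O7-H6 and O6-H6 change together. The three forming and breaking bonds have made 28% of their change in bond order on average at the transition state, and the saddle point is early. Is there an intermediate on the way? The path runs in one stage.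

Now the electrons. Partner B has given up 0.08 e of charge at the transition state, and partner A has taken up 0.08 e of charge at the transition state. The atom bonding to C1 is O6, and I set its two charges side by side: O6 with a charge of -0.58 e at the reactant end of the path, and O6 with a charge of -0.48 e at the transition state.

I turn to energies. The level is ωB97M-V/def2-TZVP//B3LYP-D3(BJ)/def2-SVP in the gas phase, the energies are given in electronic energy and a barrier is counted from the complex of the two partners, unless something else is named. What does the bending cost? The electronic distortion energy of partner A at B3LYP-D3(BJ)/def2-SVP in the gas phase, 21.1 kcal/mol, is larger than that of partner B, 7.1 kcal/mol. Opposite those costs stands an electronic interaction energy of -36.6 kcal/mol between the two distorted partners at the transition state at B3LYP-D3(BJ)/def2-SVP in the gas phase.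

How high is the climb? With the saddle point and the minima on both sides kept as optimised at B3LYP-D3(BJ)/def2-SVP, the barrier in electronic energy above the complex of the two partners in the gas phase comes to 7.0 kcal/mol at B3LYP-D3(BJ)/def2-SVP, 8.1 kcal/mol at PBE0-D3(BJ)/def2-TZVP, 8.1 kcal/mol at ωB97X-D/def2-SVP, 10.5 kcal/mol at ωB97X-D/def2-TZVP and 7.2 kcal/mol at ωB97M-V/def2-TZVP.

Where does the step end? For the whole step I have a reaction energy that comes to -32.8 kcal/mol between the minima at the two ends of the path, in electronic energy at ωB97M-V/def2-TZVP//B3LYP-D3(BJ)/def2-SVP in the gas phase.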